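`C[Si](C)(C)O[C:2]1=[C:7](C)[CH2:6]S[CH2:5]1`

Let us start with what we can read off the board. C2 carries a trimethylsiloxy group and C7 carries a methyl group, and these two carbons share the ring double bond. C5 and C6 are the two saturated ring carbons, each bonded to the sulfur, with C5 next to C2 and C6 next to C7. H5 is on C5 and H6 is on C6.

Here is the step as drawn: `C[Si](C)(C)O[C:2]1=[C:7](C)[CH2:6]S[CH2:5]1>>C[Si](C)(C)O[c:2]1[c:7](C)[cH:6]s[cH:5]1.[H][H]`.

As drawn, from left to right, this step is a loss of dihydrogen from a five-membered ring (a 1,4-elimination across the ring).

So H5-C5 and C6-H6 break, and H5-H6 forms. In the ring, C5-C2 and C7-C6 gain double-bond character, and C2-C7 drops to a single bond.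

How high should the climb be? The forecaster pictured a single transition state with six electrons moving in a cycle. It reasoned that C6-H6 and H5-C5 must stretch while H6 and H5 are still fairly far apart, and it judged that the growing thiophene ring would offset this only in part. The forecaster expected the ring sulfur to help somewhat through its lone pairs, and it thought the siloxy and methyl groups would be spectators. For the overall energy, the forecaster reasoned that two ring bonds to hydrogen would be traded for a strong H5-H6 bond and one new pi bond of the ring. It argued that a thiophene ring should gain less stabilization than a benzene ring would, and it concluded that the step would cost energy on balance.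

Here the level is ωB97M-V/def2-TZVP//B3LYP-D3(BJ)/def2-SVP in the gas phase, energies are told in electronic energy and a barrier is measured from the reactant at its lowest located minimum, save where something else is named.

The saddle point stands at a barrier of 64.9 kcal/mol in electronic energy above the reactant at its lowest located minimum at ωB97M-V/def2-TZVP//B3LYP-D3(BJ)/def2-SVP in the gas phase.

The blind forecast of 48.0 kcal/mol for the barrier in electronic energy above the reactant at its lowest located minimum at ωB97M-V/def2-TZVP//B3LYP-D3(BJ)/def2-SVP in the gas phase came out 16.9 kcal/mol too low.

Now we walk along the ladder of energies. The first rung is a barrier of 60.0 kcal/mol in electronic energy with zero-point energy above the reactant at its lowest located minimum at ωB97M-V/def2-TZVP//B3LYP-D3(BJ)/def2-SVP in the gas phase. For the correction alone, going from electronic energy to electronic energy with zero-point energy at B3LYP-D3(BJ)/def2-SVP in the gas phase lowers the barrier, counted from the reactant at its lowest located minimum, by 4.9 kcal/mol. Next on the ladder comes a barrier of 59.6 kcal/mol in enthalpy above the reactant at its lowest located minimum at ωB97M-V/def2-TZVP//B3LYP-D3(BJ)/def2-SVP in the gas phase. Then we reach a barrier of 60.1 kcal/mol in free energy (harmonic, 1 atm) above the reactant at its lowest located minimum at ωB97M-V/def2-TZVP//B3LYP-D3(BJ)/def2-SVP in the gas phase. With the low modes handled separately, we have a barrier of 60.2 kcal/mol in free energy (low modes after Grimme, 1 atm) above the reactant at its lowest located minimum at ωB97M-V/def2-TZVP//B3LYP-D3(BJ)/def2-SVP in the gas phase.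

The standard state of a free energy for dissolved species is the fixed concentration to which every species is referred. On the molar footing, the harmonic treatment gives a barrier of 60.1 kcal/mol in free energy (harmonic, 1 M) above the reactant at its lowest located minimum at ωB97M-V/def2-TZVP//B3LYP-D3(BJ)/def2-SVP in the gas phase. The Grimme treatment on that footing gives a barrier of 60.2 kcal/mol in free energy (low modes after Grimme, 1 M) above the reactant at its lowest located minimum at ωB97M-V/def2-TZVP//B3LYP-D3(BJ)/def2-SVP in the gas phase.

Where does the count begin? The path has a starting point of its own, and from it we count a barrier of 65.0 kcal/mol in electronic energy above the minimum at the reactant end of the path at ωB97M-V/def2-TZVP//B3LYP-D3(BJ)/def2-SVP in the gas phase.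

Now, where does the step lead? We read a reaction energy that comes to 16.1 kcal/mol in electronic energy between the minima at the two ends of the path at B3LYP-D3(BJ)/def2-SVP in the gas phase. The path shows a reaction energy that comes to 16.6 kcal/mol in electronic energy between the minima at the two ends of the path at ωB97M-V/def2-TZVP//B3LYP-D3(BJ)/def2-SVP in the gas phase. The molecules show a reaction energy that comes to 18.0 kcal/mol in electronic energy between the separate, relaxed molecules of the two sides at ωB97M-V/def2-TZVP//B3LYP-D3(BJ)/def2-SVP in the gas phase.

The blind forecast of 4.0 kcal/mol for the reaction energy in electronic energy between the separate, relaxed molecules of the two sides at ωB97M-V/def2-TZVP//B3LYP-D3(BJ)/def2-SVP in the gas phase came out 14.0 kcal/mol too low.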